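The groups on and next to the reacting atoms can be read directly from the reaction as drawn: `C/[N:2]=[N+:1](\C)[N-:6]C(=O)C(F)(F)F.CO[C:8](C)=[CH2:7]>>CO[C@@:8]1(C)[N:2](C)[N:1](C)[N:6](C(=O)C(F)(F)F)[CH2:7]1`. The step drawn here, read from left to right, is a 1,3-dipolar cycloaddition of an azimine to an alkene. In the azimine `C/[N:2]=[N+:1](\C)[N-:6]C(=O)C(F)(F)F` the three nitrogens form the chain N2, N1, N6. N2 carries a methyl group and is joined to N1 by a double bond. N1, the middle atom, carries another methyl group and the formal positive charge. N6, at the other end of the chain, carries the formal negative charge and a trifluoroacetyl group, attached through its carbonyl carbon. The alkene `CO[C:8](C)=[CH2:7]` has its double bond between C8 and C7. C8 carries a methoxy group and a methyl group, and C7 is a methylene end. Two bonds form in the step: N2-C8 joins one end of the nitrogen chain to the alkene carbon with the two groups, and N6-C7 joins the other end to the methylene carbon. N2-N1 drops to a single bond, and C8-C7 drops to a single bond. The new ring in `CO[C@@:8]1(C)[N:2](C)[N:1](C)[N:6](C(=O)C(F)(F)F)[CH2:7]1` has five members, three nitrogens and two carbons, and the molecule is neutral as drawn. C8 now bears N2 beside its methoxy and methyl groups and is a stereocentre, and N6 bears C7 beside its trifluoroacetyl group. In this class two molecules meet at the saddle point; level, geometries and harmonic frequencies: B3LYP-D3(BJ)/def2-SVP, gas phase; both barriers count from the separated molecules. To the electronic barrier is added the change in zero-point energy, the energy that a molecule's vibrations keep even at absolute zero. This step's barrier is 7.8 kcal/mol in electronic energy and 9.2 kcal/mol with zero-point energy: a correction of +1.4 kcal/mol. 198 of this class's steps give a median correction of +1.6 kcal/mol; their middle four fifths span +1.2 kcal/mol to +2.0 kcal/mol; the step told here lies inside that range. Adding 1.6 kcal/mol to the electronic barrier of each of these steps gave the one with zero-point energy to within 0.4 kcal/mol in at least four cases in five: the margin to keep. This step's own sum, 9.4 kcal/mol, misses the computed 9.2 kcal/mol by 0.2 kcal/mol: inside the margin. With the geometries unchanged, a better level, ωB97M-V/def2-TZVP, gives this step an electronic barrier of 17.8 kcal/mol.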